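`C[C:1]([CH:9]=[CH2:3])=[CH2:2].FC(F)[CH:5]=[O:6]>>C[C:1]1=[CH:9][CH2:3][C@H:5](C(F)F)[O:6][CH2:2]1`

`FC(F)(F)[C:1]([CH:9]=[CH2:3])=[CH2:2].FC(F)[CH:5]=[O:6]>>FC(F)[C@@H:5]1[CH2:3][CH:9]=[C:1](C(F)(F)F)[CH2:2][O:6]1`

The two reactions shown share their class: either one, taken from left to right as drawn, is a hetero-Diels-Alder reaction of a diene with a heterodienophile.

The single change between the two reactions lies on C1: the methyl member carries a methyl group there, the trifluoromethyl member a trifluoromethyl group. On the left-hand side of each reaction stand two separate molecules. One is a diene, with the double bonds C1-C2 and C3-C9 joined by the single bond C9-C1 and the changed group on C1. The other is an aldehyde whose carbon C5 is double-bonded to O6 and bears a difluoromethyl group. On the right-hand side of each reaction stands one molecule, a six-membered ring running O6, C2, C1, C9, C3, C5. In both members C3-C5 forms and C2-O6 forms, a carbon-carbon bond and a carbon-oxygen bond that the left-hand side lacks. C1-C2 drops to a single bond, C3-C9 drops to a single bond, C5-O6 drops to a single bond, and C9-C1 rises to a double bond. No pair of bonded atoms loses its connection. The changed group sits on C1 on both sides. C1 is itself an atom whose bonds change, and it stands next to C2, which takes up the new bond to O6. On the right-hand side, C1 is a ring atom of the double bond C9-C1.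

The four reaction energies are electronic energies, computed for the gas phase; one definition serves both members: right-hand side less left-hand side, taken between the separate, relaxed molecules of the two sides; structures are not part of the comparison: reactants and products are those optimised at B3LYP-D3(BJ)/def2-SVP for both levels; reaction energies are ranked with their signs, the more negative being the lower, and not ranked at 1.0 kcal/mol or less apart. At B3LYP-D3(BJ)/def2-SVP the reaction energy of the methyl member is -35.1 kcal/mol and that of the trifluoromethyl member -36.4 kcal/mol, so that the trifluoromethyl member lies 1.3 kcal/mol lower. The methyl member has a reaction energy of -34.4 kcal/mol at ωB97M-V/def2-TZVP, the trifluoromethyl member one of -35.8 kcal/mol: the trifluoromethyl member is lower in reaction energy by 1.4 kcal/mol. Run the trifluoromethyl member's reaction forwards and the methyl member's backwards, on paper: the energy of that exchange is the trifluoromethyl member's reaction energy less the methyl member's. On going from B3LYP-D3(BJ)/def2-SVP to ωB97M-V/def2-TZVP the reaction energy of the methyl member shifts by +0.7 kcal/mol, the one of the trifluoromethyl member by +0.6 kcal/mol; with its sign, the difference is -1.3 kcal/mol before and -1.4 kcal/mol after the change, 0.1 kcal/mol apart. The count for this class covers 1,499 pairs built from 1,358 reactions: signs aside, the median is 1.3 kcal/mol for a reaction energy's shift and 0.5 kcal/mol for a difference's change, and 1.3 kcal/mol bounds the change in eight pairs out of ten; a lower member can be named at B3LYP-D3(BJ)/def2-SVP in 1,075 pairs: at ωB97M-V/def2-TZVP the same member is lower in 960, the other in 2, and the call is too close in 113; this pair was itself counted for the class. For a pair of the class that was not counted, no correction is applied: the difference at B3LYP-D3(BJ)/def2-SVP is taken over at ωB97M-V/def2-TZVP, and eight times out of ten that misses by 1.3 kcal/mol or less; the lower member stays the lower in 960 of 1,075 pairs that can be ranked; a difference changes by 0.5 kcal/mol in the median, a reaction energy on its own shifts by 1.3 kcal/mol: at least twice as much; what is measured is the change of level, not the error of either level. This pair: a change of 0.1 kcal/mol in the difference, within the 1.3 kcal/mol that covers eight pairs in ten; the ranking is the same both times: the trifluoromethyl member lies lower at B3LYP-D3(BJ)/def2-SVP and at ωB97M-V/def2-TZVP.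

How often such an estimate holds was counted on some computed cases of the class; for further cases it may hold less often.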